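I start at the reactant end, with nothing changed yet. Two molecules lie side by side. One is `FC(F)(F)[C:4]#[N+:7][O-:6]`. It is a chain: the trifluoromethyl group hangs on C4, C4 is drawn with a triple bond to N7, and N7 carries O6. N7 has the formal positive charge, O6 the negative one. The other molecule is `CO/[CH:5]=[CH:2]/[N+](=O)[O-]`. It is an alkene. C5 bears the methoxy group. C2 bears the nitro group. The two groups stand trans across the double bond.

Now the product, `CO[C@@H:5]1[O:6][N:7]=[C:4](C(F)(F)F)[C@H:2]1[N+](=O)[O-]`. I read the ring atom by atom: C5, O6, N7, C4, C2, and back to C5. That makes a ring of five atoms as drawn. Two links in it are absent in the reactants. C4-C2 forms. O6-C5 forms. Two bonds form, and nothing breaks. The rest is bookkeeping inside the frameworks. C4-N7 drops to a double bond. C2-C5 drops to a single bond. The methoxy group stays on C5 and the nitro group stays on C2, each now on a ring carbon with a defined configuration.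

I write my questions down and leave them open. How high is the top of the path? Where does that top lie within the stretch in which the bonds change? Do the two new bonds close side by side, or one after the other? How does the ring stand near the product end?

I need conventions in place to go on. For the energies, barriers are counted from the complex of the two partners; unless something else is named they are given in electronic energy, in the gas phase, at B3LYP-D3(BJ)/def2-SVP. For the bonding, the bond orders are of Wiberg's kind, in the IAO basis and the charges are IAO charges.

Now I walk along the path. My eyes stay on the two gaps, carbon to carbon and oxygen to carbon. I stop where the energy is at the top of its climb and read both gaps there. In the calculation, at 25% of the stretch of the path in which the bonds change the electronic energy at B3LYP-D3(BJ)/def2-SVP in the gas phase is 13.5 kcal/mol above the complex of the two partners, with C4-C2 at 2.20 Å (bond order 0.27), O6-C5 at 2.49 Å (0.16).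

That stop belongs with the position of the saddle point, which I pin down next. On the computed path, the transition state comes at 27% of the stretch of the path in which the bonds change. As for its character, judged by how far the bond changes have come, the transition state is early.

The height comes next. At the level of the geometry the climb comes out as a barrier of 13.5 kcal/mol in electronic energy above the complex of the two partners at B3LYP-D3(BJ)/def2-SVP in the gas phase. Single-point energies on the same geometries yield a barrier of 16.6 kcal/mol in electronic energy above the complex of the two partners at ωB97M-V/def2-TZVP//B3LYP-D3(BJ)/def2-SVP in the gas phase.

I move on past the top. The sequence question is still open. I need a common yardstick for the two new bonds, and the point where each is midway through its own change serves. For the carbon-carbon link, C4-C2 reaches half of its change at 38% of the stretch of the path in which the bonds change. For the oxygen-carbon link, O6-C5 reaches half of its change at 60% of that stretch. Is there a pause somewhere on the way, a second hump? The profile settles it: the path runs in one stage.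

Then I go to the product end. Here I look at the ring itself. Both gaps are what I read again, plus the energy. Close to the end, at 97% of the stretch of the path in which the bonds change the electronic energy at B3LYP-D3(BJ)/def2-SVP in the gas phase is 31.3 kcal/mol below the complex of the two partners, with C4-C2 at 1.52 Å (bond order 0.97), O6-C5 at 1.63 Å (0.76).

One question is left on my list, the order of the two ring closures, and the computed path answers it plainly: along the path O6-C5 lags behind C4-C2.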